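A: For the step `c1(nc(n([C@H]2[C@@H]([C@H](O)[C@@H](C)O2)O)cc1[CH:1]=[CH2:4])=O)NC(OCCCCC)=O.[CH2:3][N:6](C)C>>c1(c(nc(n([C@@H]2O[C@H](C)[C@H]([C@H]2O)O)c1)=O)NC(=O)OCCCCC)[CH:1][CH2:4][CH2:3][N:6](C)C`, how high does the barrier lie, and how long is the forming bond at the transition state?

B: The forecaster's first thought on seeing these structures was that the unpaired electron would land on C1 and spread into the ring. The change drawn is an addition of a carbon radical at the methylene carbon of a vinyl arene. In the substrate, C1 is bonded to the ring and C4 is the methylene end of the vinyl group. In the dimethylaminomethyl radical, C3 is bonded to N6. Between the two sides of the reaction, C4-C3 forms and C4-C1 becomes single.

The forecaster expected a clearly exothermic step from that spreading of the electron, and it reasoned that such a step should have an early transition state. It reasoned that the attacking radical should be strongly nucleophilic because the nitrogen lone pair should raise the energy of the singly occupied orbital. The forecaster judged the heterocycle electron-poor and the vinyl group a reasonably good acceptor. This polar match should lower the barrier compared with simple alkyl radical addition to a styrene-like alkene. The forecaster also reasoned that the radical should give up some of its stabilisation by the nitrogen on adding, which would count against that gain. It pictured the two partners bound by weak contacts to the polar substrate, and it argued that part of this attraction should be lost at the transition state. That loss should add to the barrier. The forecaster expected the forming bond to be long at so early a transition state.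

Now to the calculation. Behind the coordinates and energies stands the neural network potential OrbMol v2. Throughout, counting starts at the partners' complex, in gas-phase electronic energy.

For the height of this step, the computation shows a barrier of 10.4 kcal/mol. The blind forecast of 7.0 kcal/mol for the barrier lay 3.4 kcal/mol too low. The step as a whole comes out with a -17.7 kcal/mol reaction energy between the minima at either end. Just one starting conformer and arrangement of the partners was followed.

Next, the geometry. For the vinyl bond the optimised structures have C4-C1 measuring 1.33 Å at the reactant end, C4-C1 measuring 1.36 Å at the saddle and C4-C1 measuring 1.49 Å in the path's last minimum. The bond between the radical carbon and its nitrogen appears with N6-C3 measuring 1.37 Å at the reactant end, N6-C3 measuring 1.38 Å in the transition state and N6-C3 measuring 1.45 Å at the path's end. For the new bond the calculation yields C4-C3 measuring 1.55 Å in the path's last minimum, against C4-C3 measuring 2.30 Å at the saddle point. The guess of 2.32 Å for C4-C3 proved 0.02 Å too long. The potential imitates ωB97M-V/def2-TZVPD.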